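Question: which bonds change in this step, between which labelled atoms, and what sits at those atoms? What sits at the reacting atoms can be read off the reaction as drawn: `CC(C)C[C:5]([C-:1](C(F)(F)F)[N+:8](C)=[CH2:7])=[O:6]>>CC(C)C[C:5]1=[C:1](C(F)(F)F)[N:8](C)[CH2:7][O:6]1`. As drawn, from left to right, this step is a ring closure of an acyl azomethine ylide to a 4-oxazoline. C1 carries the trifluoromethyl group and a formal negative charge, and it is bonded to N8 and to the carbonyl carbon C5. N8 carries a methyl group and a formal positive charge, and its double bond runs to C7, a methylene end. C5 bears an isobutyl group and is double-bonded to the carbonyl oxygen O6. The one bond that forms is C7-O6, which joins the methylene end to the carbonyl oxygen. C5-O6 drops to a single bond, N8-C7 drops to a single bond, and C1-C5 rises to a double bond. The product is neutral as drawn, with a five-membered ring of O6, C5, C1, N8 and C7. Nothing was optimised in a solvent model: the gas-phase geometries are kept, and the energy in such a model is computed on them as they are; one level serves throughout, B3LYP-D3(BJ)/def2-SVP, and the energies are electronic; as its zero a barrier has the reactant at its lowest located minimum. This step has a barrier of 3.6 kcal/mol in the gas phase and one of 4.2 kcal/mol in a conductor-like polarizable continuum model of acetonitrile; the shift with the change of medium is +0.6 kcal/mol. Across the 55 steps counted in this class, the shifts centre on a median of +1.2 kcal/mol, with eight of ten inside +0.4 kcal/mol to +2.0 kcal/mol; this step, itself counted, lies within that span. When a further step of the class is taken up, the class's rule gives that step's barrier in the conductor-like model of acetonitrile as the one in the gas phase plus 1.2 kcal/mol, in most cases within 0.8 kcal/mol, the farthest that the span runs from its median; no error of a continuum model is in that margin, only the spread of the shift; at 0.8 kcal/mol the margin is over half of the median's 1.2 kcal/mol: the rule says which way the barrier shifts rather than how far. This step's barrier by the rule is 3.6 kcal/mol plus 1.2 kcal/mol, which is 4.8 kcal/mol; computed in the conductor-like model of acetonitrile, the barrier is 4.2 kcal/mol, and that leaves 0.6 kcal/mol, inside the margin; with nothing added the gap would be the same, 0.6 kcal/mol.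

How often such an estimate holds was counted on some computed cases of the class; for further cases it may hold less often.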